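Student: How high is the barrier when this carbene adds to this alkyne, and does the number depend on the level of theory?

Tutor: Let us begin with the drawings and leave the energies for later. In the carbene `[F:2][C:6][F:8]`, the carbon C6 holds the two fluorine atoms F2 and F8 and no other atom. In the alkyne `CCC(=O)[C:7]#[C:9]CC`, the triple bond joins C7 and C9. The carbonyl group sits on C7 and an ethyl group sits on C9, so the two ends of the triple bond carry different groups.

Now put both molecules into one line: `[F:2][C:6][F:8].CCC(=O)[C:7]#[C:9]CC>>CCC(=O)[C:7]1=[C:9](CC)[C:6]1([F:2])[F:8]`.

The step drawn here, read from left to right, is an addition of a singlet carbene to an alkyne (a cyclopropene forms).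

Two bonds form, C6-C9 and C6-C7. In the product, C6, C7 and C9 make up a three-membered ring, and C7-C9 is drawn as a double bond. The carbonyl group is still on C7, the ethyl group is still on C9, and both fluorine atoms are still on C6.

That gives us our questions. How high is the saddle point on the way to this ring? And how far does that number differ from one level to another?

The saddle point and the minima on both sides were optimised at B3LYP-D3(BJ)/def2-SVP in gas phase. Every other level here is a single point: the atoms stay where that optimisation left them, and the energy alone is worked out anew. For what comes next, the level is B3LYP-D3(BJ)/def2-SVP in the gas phase, the energies are given in electronic energy and a barrier is counted from the separated molecules, unless something else is named.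

Take the shifts first, one level at a time. To begin with, in electronic energy in the gas phase, the change from B3LYP-D3(BJ)/def2-SVP to M06-2X/6-311+G(d,p)//B3LYP-D3(BJ)/def2-SVP raises the barrier, counted from the separated molecules, by 3.4 kcal/mol. For the remaining single point, in electronic energy in the gas phase, the change from B3LYP-D3(BJ)/def2-SVP to ωB97M-V/def2-TZVP//B3LYP-D3(BJ)/def2-SVP raises the barrier, counted from the separated molecules, by 6.6 kcal/mol.

So what are the barriers themselves? With the saddle point and the minima on both sides kept as optimised at B3LYP-D3(BJ)/def2-SVP, the barrier in electronic energy above the separated molecules in the gas phase comes to 1.7 kcal/mol at B3LYP-D3(BJ)/def2-SVP, 5.1 kcal/mol at M06-2X/6-311+G(d,p) and 8.3 kcal/mol at ωB97M-V/def2-TZVP.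

Now look at the whole step, from the carbene and the alkyne to the ring. At the level of the geometry, the calculation has a reaction energy that comes to -57.0 kcal/mol in electronic energy between the separate, relaxed molecules of the two sides at B3LYP-D3(BJ)/def2-SVP in the gas phase. The first single point has a reaction energy that comes to -55.3 kcal/mol in electronic energy between the separate, relaxed molecules of the two sides at M06-2X/6-311+G(d,p)//B3LYP-D3(BJ)/def2-SVP in the gas phase. The second has a reaction energy that comes to -50.9 kcal/mol in electronic energy between the separate, relaxed molecules of the two sides at ωB97M-V/def2-TZVP//B3LYP-D3(BJ)/def2-SVP in the gas phase.

One thing remains, and students often skip it: where does the count of a barrier start? The two molecules can also be taken together as a pair, already in contact, and the count can begin there. Counted that way, the step has a barrier that comes to 7.1 kcal/mol in electronic energy above the complex of the two partners at B3LYP-D3(BJ)/def2-SVP in the gas phase. Counted from the complex of the two partners the barrier in electronic energy at B3LYP-D3(BJ)/def2-SVP in the gas phase is 5.4 kcal/mol higher than counted from the separated molecules. One caution: in a basis of this size each partner borrows the other's basis functions once the two are close, which lowers the complex and the transition state by a few kcal/mol against the separated molecules (basis-set superposition).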